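The question is how high the barrier of the step `O=[N+]([O-])c1ccc([C:3]#[N+:5][CH2-:9])cc1.FC(F)[C:7]#[CH:1]>>O=[N+]([O-])c1ccc([C:3]2=[N:5][CH2:9][CH:1]=[C:7]2C(F)F)cc1` lies and what its transition state looks like. The forecaster could see the structures, the bonds that were to change, the level and the medium, but it could see no number of the calculation.

As drawn, from left to right, this step is a 1,3-dipolar cycloaddition of a nitrile ylide to an alkyne.

Partner A is `[CH2-:9][N+:5]#[C:3]c1ccc([N+](=O)[O-])cc1`, which bears C3, N5 and C9, and partner B is `[CH:1]#[C:7]C(F)F`, which bears C1 and C7.

In partner A, C3 carries the para-nitrophenyl ring and is drawn triply bonded to N5. N5 bears a formal positive charge and is joined to C9, a methylene end with a formal negative charge. In partner B, C7 carries the difluoromethyl group and is triply bonded to C1, the terminal carbon with its hydrogen. Two bonds form, C3-C7 and C9-C1. They close a ring of five atoms: C3, N5, C9, C1 and C7. The drawn product holds that ring with C3-N5 and C7-C1 as double bonds, each of them triple in the partners.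

The forecaster reasoned that the occupied orbital of the ylide should have its largest lobe on C9. It reasoned that the difluoromethyl group on C7 should make the alkyne electron poor and should polarize its empty orbital toward C1. The forecaster concluded that the main orbital interaction should join C9 and C1. That contact would then be clearly shorter at the transition state than C3-C7, where the aryl-bearing carbon would meet the substituted alkyne carbon. The forecaster argued that the nitro group should lower the occupied orbital of the ylide and should raise the barrier slightly. It thought that the electron-poor alkyne should still keep the orbital gap small. The forecaster reasoned that two strong sigma bonds would be gained for the loss of one carbon-carbon pi bond and the weak bonding of the ylide. It concluded that the step should be strongly exothermic and that the transition state should be early, with both forming bonds still long.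

The answer begins with the geometry. The path has a single stage. The optimised structure has C3-C7 at 2.48 Å at the transition state. The forecast of 2.55 Å for C3-C7 was 0.07 Å too long, which counts as a hit. The other new bond appears in the same structure with C9-C1 at 2.46 Å. The forecast of 2.25 Å for C9-C1 was 0.21 Å too short. Put beside each other, C3-C7 at the transition state, 2.48 Å, and C9-C1, 2.46 Å, are about the same.

Distances alone leave open how much bonding exists between these atoms, and that calls for a second measure. By bond order is meant the Wiberg bond order in the IAO basis, by charge the IAO charge, at B3LYP-D3(BJ)/def2-SVP. In these terms the new bonds stand at a C3-C7 bond order of 0.18 at the transition state and a C9-C1 bond order of 0.21. Among the bonds already present in the partners, the calculation has a C3-N5 bond order of 2.05, a C7-C1 bond order of 2.65 and a C9-N5 bond order of 1.49. Measured against the whole path, C3-C7 has made 17% of its change in bond order, and C9-C1 has made 20% of its change in bond order. The two forming bonds have made 18% of their change in bond order on average. C9-C1 and C3-C7 are about equally far along at the transition state. As for the position of the transition state on the path, the blind forecast that the transition state would be early holds: this is an early transition state.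

Charge also moves between the two molecules on the way to this structure: partner A has given up 0.12 e of charge at the transition state, and partner B has taken up 0.12 e of charge at the transition state.

The energies come next. Unless something else is named, an energy here is an electronic energy at ωB97M-V/def2-TZVP on geometries from B3LYP-D3(BJ)/def2-SVP in the gas phase, and a barrier is counted from the complex of the two partners. Bending the partners into their shapes at the transition state has a cost for each of them, and the electronic distortion energy of partner B at B3LYP-D3(BJ)/def2-SVP in the gas phase, 6.3 kcal/mol, is smaller than that of partner A, 8.5 kcal/mol. Against that cost the calculation sets an electronic interaction energy of -15.3 kcal/mol between the two distorted partners at the transition state at B3LYP-D3(BJ)/def2-SVP in the gas phase. The energy balance of the whole step is a reaction energy in electronic energy between the minima at the two ends of the path at ωB97M-V/def2-TZVP//B3LYP-D3(BJ)/def2-SVP in the gas phase that comes to -96.5 kcal/mol.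

That leaves the height of the barrier, the first part of the question. On the geometries optimised at B3LYP-D3(BJ)/def2-SVP, the saddle point's and those of the minima on both sides, the barrier in electronic energy above the complex of the two partners in the gas phase comes to 6.4 kcal/mol at B3LYP-D3(BJ)/def2-SVP, 7.3 kcal/mol at B3LYP/6-31G(d), 7.9 kcal/mol at M06-2X/def2-TZVP, 5.3 kcal/mol at PBE0-D3(BJ)/def2-TZVP and 7.2 kcal/mol at ωB97M-V/def2-TZVP. The blind forecast of 8.5 kcal/mol for the barrier in electronic energy above the complex of the two partners at ωB97M-V/def2-TZVP//B3LYP-D3(BJ)/def2-SVP in the gas phase was 1.3 kcal/mol too high, which counts as a hit.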